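`c1coc(C/[C:2](=[O+:8]/[O-:3])[CH2:6]c2ccco2)c1`

C2 bears two furylmethyl groups and O8, and O3 is the end oxygen, bonded to O8. The reaction as drawn is `c1coc(C/[C:2](=[O+:8]/[O-:3])[CH2:6]c2ccco2)c1>>c1coc(C/[C:2]([O:8][OH:3])=[CH:6]\c2ccco2)c1`. As drawn, from left to right, this step is a 1,4-shift of a hydrogen from the syn alkyl group of a carbonyl oxide to its end oxygen.

What kind of molecule is the reactant? It is a carbonyl oxide: C2-O8 is drawn double, O8 bears a formal positive charge and O3 a formal negative charge.

What sits on the carbon that gives up a hydrogen? C6 is the methylene carbon of one furylmethyl group, bonded to C2 on one side and on the other to a furan ring, at the ring carbon next to the ring oxygen. H6 is one of its two hydrogens. The two groups on C2 are drawn alike, and the labels mark the one through C6 as the reacting one.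

Which atom receives H6? It is O3, linked to C6 through O8 and C2.

Which bonds change? H6-C6 breaks and H6-O3 forms. C2-O8 drops to a single bond, and C6-C2 rises to a double bond.

What is the product? It is an alkenyl hydroperoxide with no formal charge on any atom. O8, O3 and H6 make up its hydroperoxy group, on C2. C6 is now an alkene carbon bearing one hydrogen and the furan ring, and the other furylmethyl group sits on C2.

No structure was relaxed in a solvent model: each such model acts on the gas-phase geometries as they are; barriers are told in electronic energy, at B3LYP-D3(BJ)/def2-SVP; as its zero a barrier has the reactant at its lowest located minimum. For this step the calculation gives a barrier of 13.8 kcal/mol in the gas phase and of 15.0 kcal/mol in a conductor-like polarizable continuum model of toluene: a change of +1.2 kcal/mol. In the class as counted, 62 steps, the barrier shifts by a median of +1.0 kcal/mol, in eight of ten steps by +0.5 kcal/mol to +1.6 kcal/mol; this step belongs to those counted and lies within that span. Should a further step of the class come up, the class's rule gives that step's barrier in the conductor-like model of toluene as the one in the gas phase plus 1.0 kcal/mol, in most cases within 0.6 kcal/mol (so far does the span reach from its median); the margin is as wide as the shift scatters in the class and says nothing of a model's accuracy; with 0.6 kcal/mol of margin on 1.0 kcal/mol, eight cases of ten share the sign of the shift, while its size runs from +0.5 kcal/mol to +1.6 kcal/mol. Taking this step as the case, 13.8 kcal/mol plus 1.0 kcal/mol is 14.8 kcal/mol, while the conductor-like model of toluene gives 15.0 kcal/mol, and that leaves 0.2 kcal/mol, inside the margin; without the 1.0 kcal/mol of the rule the gap is 1.2 kcal/mol.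

How often such an estimate holds was counted on some computed cases of the class; for further cases it may hold less often.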